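We begin at the board with the groups around the atoms that matter: `FC(F)(F)[C:1](=[N+:9]=[N-:6])/[CH:8]=[N:4]/Cc1ccccc1>>FC(F)(F)[c:1]1[n:9][n:6][n:4](Cc2ccccc2)[cH:8]1`. C1 carries the trifluoromethyl group and the diazo unit, in which N9 bears the positive formal charge and N6 the negative one. C1 is joined to C8, which carries one hydrogen and a double bond to N4. N4 carries the benzyl group.

Now we read across the arrow. The product is drawn with a five-membered ring. N4-N6 is the new bond that closes it. In the drawn ring, N4-C8 and C1-N9 drop to single bonds and C8-C1 gains double-bond character. No atom leaves the molecule.

The step drawn here, read from left to right, is a ring closure of an alpha-diazoimine to a 1,2,3-triazole.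

What do we want to know? How high is the saddle point above the open reactant? What becomes of that height when we change the kind of energy, and what becomes of it when we keep the geometries and change the level?

We need a convention before we quote anything: energies are given in electronic energy at ωB97M-V/def2-TZVP//B3LYP-D3(BJ)/def2-SVP in the gas phase and a barrier is counted from the reactant at its lowest located minimum, unless something else is named. On that footing, the calculation gives an 8.2 kcal/mol barrier at ωB97M-V/def2-TZVP//B3LYP-D3(BJ)/def2-SVP in the gas phase, in electronic energy, above the reactant at its lowest located minimum.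

Now we walk along the kinds of energy, one at a time. The next entry is an 8.0 kcal/mol barrier at ωB97M-V/def2-TZVP//B3LYP-D3(BJ)/def2-SVP in the gas phase, in electronic energy with zero-point energy, above the reactant at its lowest located minimum.

The enthalpy of activation is the difference in enthalpy between the saddle point and the reactant, the heat taken up at constant pressure in reaching the saddle point.

For our step we write down a 7.4 kcal/mol barrier at ωB97M-V/def2-TZVP//B3LYP-D3(BJ)/def2-SVP in the gas phase, in enthalpy, above the reactant at its lowest located minimum. The barrier, counted from the reactant at its lowest located minimum, moves by 0.8 kcal/mol when enthalpy takes the place of electronic energy at B3LYP-D3(BJ)/def2-SVP in the gas phase: the two values count as about the same.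

With free energy on the board, we have an 8.3 kcal/mol barrier at ωB97M-V/def2-TZVP//B3LYP-D3(BJ)/def2-SVP in the gas phase, in free energy (harmonic, 1 atm), above the reactant at its lowest located minimum. Treating the low modes separately, we note an 8.4 kcal/mol barrier at ωB97M-V/def2-TZVP//B3LYP-D3(BJ)/def2-SVP in the gas phase, in free energy (low modes after Grimme, 1 atm), above the reactant at its lowest located minimum. The standard state is the last thing on this list, and here we find an 8.3 kcal/mol barrier at ωB97M-V/def2-TZVP//B3LYP-D3(BJ)/def2-SVP in the gas phase, in free energy (harmonic, 1 M), above the reactant at its lowest located minimum and an 8.4 kcal/mol barrier at ωB97M-V/def2-TZVP//B3LYP-D3(BJ)/def2-SVP in the gas phase, in free energy (low modes after Grimme, 1 M), above the reactant at its lowest located minimum.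

Let us leave the kind of energy alone and turn to the level, with the structures held in place. The barrier in electronic energy above the reactant at its lowest located minimum in the gas phase, always with the saddle point and the minima on both sides as optimised at B3LYP-D3(BJ)/def2-SVP, comes to 5.9 kcal/mol at B3LYP-D3(BJ)/def2-SVP, 10.3 kcal/mol at M06-2X/def2-TZVP, 8.1 kcal/mol at ωB97X-D/6-311+G(d,p), 8.7 kcal/mol at ωB97X-D/def2-TZVP and 8.2 kcal/mol at ωB97M-V/def2-TZVP.

We measure each shift from the level that supplied the geometries. Going from B3LYP-D3(BJ)/def2-SVP to M06-2X/def2-TZVP//B3LYP-D3(BJ)/def2-SVP, in electronic energy in the gas phase, raises the barrier, counted from the reactant at its lowest located minimum, by 4.4 kcal/mol. Likewise, going from B3LYP-D3(BJ)/def2-SVP to ωB97X-D/6-311+G(d,p)//B3LYP-D3(BJ)/def2-SVP, in electronic energy in the gas phase, raises the barrier, counted from the reactant at its lowest located minimum, by 2.2 kcal/mol. In the same way, going from B3LYP-D3(BJ)/def2-SVP to ωB97X-D/def2-TZVP//B3LYP-D3(BJ)/def2-SVP, in electronic energy in the gas phase, raises the barrier, counted from the reactant at its lowest located minimum, by 2.8 kcal/mol.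

Where does the step end up?

The step shows a reaction energy of -24.6 kcal/mol at B3LYP-D3(BJ)/def2-SVP in the gas phase, in electronic energy, between the minima at the two ends of the path.

It carries a reaction energy of -28.2 kcal/mol at ωB97M-V/def2-TZVP//B3LYP-D3(BJ)/def2-SVP in the gas phase, in electronic energy, between the minima at the two ends of the path.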